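What barrier does the calculation give for `CCC[c:2]1[cH:9][cH:3][c:5]([O:4][CH2:13][CH:1]=[CH2:8])[cH:10][cH:7]1>>CCC[C:2]1=[CH:9][C@@H:3]([CH2:8][CH:1]=[CH2:13])[C:5](=[O:4])[CH:10]=[CH:7]1`, and how far does that number depend on the level of theory?

Begin with the bonds that have to be made and broken: C3-C8 has to form and O4-C13 has to break. C3 is the ring carbon next to C5, and C5 carries O4. O4 carries a three-carbon chain, C13, C1 and C8, with C1 and C8 joined by a double bond. So the chain lets go of O4 at C13 and attaches to C3 through C8.

The other bonds change with these two. C5-O4 rises to a double bond, and so does C13-C1, while C1-C8 drops to a single bond. In the ring, C3-C5, C5-C10 and C3-C9 drop to single bonds, C9-C2 and C7-C10 rise to double bonds, and C2-C7 drops to a single bond. The propyl group stays on C2 throughout. As drawn, from left to right, this step is a Claisen-type [3,3]-sigmatropic rearrangement of an allyl vinyl or allyl aryl ether, sulfide or amine.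

At the saddle point, six of the labelled atoms form a ring, and its shape is a chair. That saddle point and the minima on both sides were optimised at B3LYP-D3(BJ)/def2-SVP, and each other level is a single point on those geometries. What does going to each other level do to the barrier, and in which direction? How high is the barrier at each one?

Here the level is B3LYP-D3(BJ)/def2-SVP in the gas phase, energies are told in electronic energy and a barrier is measured from the reactant at its lowest located minimum, save where something else is named.

Hold one functional and change the basis set: in electronic energy in the gas phase, the change from B3LYP-D3(BJ)/def2-SVP to B3LYP-D3(BJ)/6-31G(d)//B3LYP-D3(BJ)/def2-SVP lowers the barrier, counted from the reactant at its lowest located minimum, by 2.0 kcal/mol. With that functional and another basis set, in electronic energy in the gas phase, the change from B3LYP-D3(BJ)/def2-SVP to B3LYP-D3(BJ)/def2-TZVP//B3LYP-D3(BJ)/def2-SVP lowers the barrier, counted from the reactant at its lowest located minimum, by 2.0 kcal/mol. Two further levels bring a new functional and a new basis set. For the first of them, in electronic energy in the gas phase, the change from B3LYP-D3(BJ)/def2-SVP to PBE0-D3(BJ)/def2-TZVP//B3LYP-D3(BJ)/def2-SVP raises the barrier, counted from the reactant at its lowest located minimum, by 1.5 kcal/mol. For the second, in electronic energy in the gas phase, the change from B3LYP-D3(BJ)/def2-SVP to ωB97X-D/6-311+G(d,p)//B3LYP-D3(BJ)/def2-SVP raises the barrier, counted from the reactant at its lowest located minimum, by 4.3 kcal/mol.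

Now to the heights themselves. Counted level by level, the barrier in electronic energy above the reactant at its lowest located minimum in the gas phase, always with the saddle point and the minima on both sides as optimised at B3LYP-D3(BJ)/def2-SVP, comes to 33.7 kcal/mol at B3LYP-D3(BJ)/def2-SVP, 31.7 kcal/mol at B3LYP-D3(BJ)/6-31G(d), 31.7 kcal/mol at B3LYP-D3(BJ)/def2-TZVP, 35.2 kcal/mol at PBE0-D3(BJ)/def2-TZVP and 38.0 kcal/mol at ωB97X-D/6-311+G(d,p).

The step also has a reaction energy, which we can take through the levels in the same order. The geometry's own level gives a 9.1 kcal/mol reaction energy at B3LYP-D3(BJ)/def2-SVP in the gas phase, in electronic energy, between the reactant and the product, each at its lowest located minimum. Next comes an 8.0 kcal/mol reaction energy at B3LYP-D3(BJ)/6-31G(d)//B3LYP-D3(BJ)/def2-SVP in the gas phase, in electronic energy, between the reactant and the product, each at its lowest located minimum, and then an 8.4 kcal/mol reaction energy at B3LYP-D3(BJ)/def2-TZVP//B3LYP-D3(BJ)/def2-SVP in the gas phase, in electronic energy, between the reactant and the product, each at its lowest located minimum. The two remaining levels give an 8.6 kcal/mol reaction energy at PBE0-D3(BJ)/def2-TZVP//B3LYP-D3(BJ)/def2-SVP in the gas phase, in electronic energy, between the reactant and the product, each at its lowest located minimum and a 5.4 kcal/mol reaction energy at ωB97X-D/6-311+G(d,p)//B3LYP-D3(BJ)/def2-SVP in the gas phase, in electronic energy, between the reactant and the product, each at its lowest located minimum.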